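What can be read off the drawings before any energy is known? In `O=[S@:2](c1ccc(Cl)cc1)[O:1][CH2:3][C:8]#[CH:9]>>O=[S@@:2](c1ccc(Cl)cc1)([CH:9]=[C:8]=[CH2:3])=[O:1]` the sulfur S2 carries a 4-chlorophenyl ring, a terminal oxygen and the oxygen O1, and O1 links it to the methylene carbon C3, which stands next to the alkyne carbons C8 and C9. In `N#C[S@:2](=O)[O:1][CH2:3][C:8]#[CH:9]>>N#C[S@@:2](=O)([CH:9]=[C:8]=[CH2:3])=[O:1]` the group on S2 is a cyano group, and the rest of the drawing is unchanged. C9-S2 forms and C3-O1 breaks, and the reacting atoms S2, O1, C3, C8 and C9 make a ring of five atoms at the transition state. The changed group therefore sits on S2, an atom that gains a bond.

What should a group in that position do? The forecaster reasoned that sulfur would use its lone pair to build the new bond to C9. It expected the aryl ring to leave that lone pair reasonably available. The forecaster argued that the cyano group would pull density out of the lone pair and make positive character at sulfur costly. It thought that the cyano member might also offer a better leaving partner at C3, but it judged that the bond-forming half at sulfur would dominate. The forecaster expected the 4-chlorophenyl member to have the lower barrier, and it guessed a size for the gap.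

Any test of this needs a common footing: the level is ωB97M-V/def2-TZVP//B3LYP-D3(BJ)/def2-SVP in the gas phase and the energies are given in electronic energy, unless something else is named; a barrier is counted from the reactant at its lowest located minimum. On the direction, the blind forecast that the 4-chlorophenyl member would have the lower barrier holds: the barrier in electronic energy above the reactant at its lowest located minimum at ωB97M-V/def2-TZVP//B3LYP-D3(BJ)/def2-SVP in the gas phase for the cyano member, 37.5 kcal/mol, is higher than that for the 4-chlorophenyl member, 28.2 kcal/mol. The blind forecast of 3.0 kcal/mol for the gap by which the 4-chlorophenyl member would lie below the other, both barriers taken in electronic energy above the reactant at its lowest located minimum at ωB97M-V/def2-TZVP//B3LYP-D3(BJ)/def2-SVP in the gas phase, came out 6.3 kcal/mol too small. Stated from one member to the other, the barrier in electronic energy above the reactant at its lowest located minimum at ωB97M-V/def2-TZVP//B3LYP-D3(BJ)/def2-SVP in the gas phase of the cyano member lies 9.3 kcal/mol above that of the 4-chlorophenyl member. Read at the geometry's own level, the barrier in electronic energy above the reactant at its lowest located minimum at B3LYP-D3(BJ)/def2-SVP in the gas phase for the 4-chlorophenyl member, 32.5 kcal/mol, is lower than that for the cyano member, 38.9 kcal/mol.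

What has to be known about the two transition states? For these, charges are IAO charges and bond orders are Wiberg bond orders in the IAO basis, at B3LYP-D3(BJ)/def2-SVP. How far have the bonds come? The mean share of their change in bond order that the two forming and breaking bonds have made at the transition state of the 4-chlorophenyl member, 50%, and that at the transition state of the cyano member, 47%, are about the same, and the transition state is central in both members. Which bond stands further along in the 4-chlorophenyl member? At the transition state of the 4-chlorophenyl member, C3-O1 is less advanced than C9-S2. How evenly do the two bonds change in each member? The synchronicity at the transition state of the cyano member, 0.87, is larger than that at the transition state of the 4-chlorophenyl member, 0.39.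

What sits on the atoms of the forming bond? At S2, the atom that carries the changed group, the charge on S2 at the transition state of the 4-chlorophenyl member, 1.64 e, is more positive than that at the transition state of the cyano member, 1.57 e. At the other end of that bond, the charge on C9 at the transition state of the cyano member, -0.21 e, is more positive than that at the transition state of the 4-chlorophenyl member, -0.36 e. And where does the step end? The reaction energy in electronic energy between the separate, relaxed molecules of the two sides at ωB97M-V/def2-TZVP//B3LYP-D3(BJ)/def2-SVP in the gas phase for the 4-chlorophenyl member, -14.4 kcal/mol, is lower than that for the cyano member, -10.1 kcal/mol. The atom still to check is O1, on the breaking bond: the charge on O1 at the transition state of the 4-chlorophenyl member, -0.61 e, is more positive than that at the transition state of the cyano member, -0.70 e. Does the charge on O1 at the transition state go along with the barrier?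

In this pair the lower barrier in electronic energy above the reactant at its lowest located minimum at ωB97M-V/def2-TZVP//B3LYP-D3(BJ)/def2-SVP in the gas phase goes with the less negative charge on O1 at the transition state.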